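Before any energy, I look at what sits on the reacting atoms in `O=c1o[cH:2][c:5](C(F)(F)F)[cH:7][cH:3]1.c1coc([C:6]#[CH:4])c1>>O=C1O[C@H:2]2[C:5](C(F)(F)F)=[CH:7][C@@H:3]1[C:6](c1ccco1)=[CH:4]2`. As drawn, from left to right, this step is a Diels-Alder reaction of a 2-pyrone with an alkyne.

In the pyrone, `O=c1o[cH:2][c:5](C(F)(F)F)[cH:7][cH:3]1`, C2 carries a hydrogen and is bonded to the ring oxygen, while C3 carries a hydrogen and is bonded to the carbonyl carbon. The trifluoromethyl group stands on C5, the ring neighbour of C2, and C7, the ring neighbour of C3, carries a hydrogen. The drawn ring has six members: the carbonyl carbon, the ring oxygen, C2, C5, C7 and C3.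

In the alkyne, `c1coc([C:6]#[CH:4])c1`, C6 carries the furan ring, attached through the furan carbon next to the furan oxygen, and C4 is the terminal carbon with its hydrogen.

As drawn, the furan-bearing carbon C6 joins C3, and the terminal carbon C4 joins C2: C3-C6 forms and C2-C4 forms. The furan ring therefore sits directly on a carbon that takes a new bond, and the trifluoromethyl group sits one carbon away from one. Within the pyrone ring, C5-C2 drops to a single bond, C3-C7 drops to a single bond, and C7-C5 rises to a double bond. In the alkyne part, C6-C4 drops from a triple bond to a double bond.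

What is new in the product, `O=C1O[C@H:2]2[C:5](C(F)(F)F)=[CH:7][C@@H:3]1[C:6](c1ccco1)=[CH:4]2`, is an all-carbon six-membered ring, bridged across C2 and C3 by the ring oxygen and the carbonyl carbon.

Counted from the separated molecules: electronic energies, gas phase, geometries from B3LYP-D3(BJ)/def2-SVP throughout. This step's barrier reads 13.7 kcal/mol at B3LYP-D3(BJ)/def2-SVP and 17.2 kcal/mol at B3LYP-D3(BJ)/def2-TZVP, a move by +3.5 kcal/mol. That move has a median of +3.6 kcal/mol in its class (30 steps computed alike) and runs from +3.1 kcal/mol to +4.8 kcal/mol in eight of ten: this step lies inside that span. The barrier at B3LYP-D3(BJ)/def2-SVP with the class's median added came within 1.2 kcal/mol of the barrier at B3LYP-D3(BJ)/def2-TZVP in eight of ten or more of these steps: allow for as much on a next step of the class. On this step itself 13.7 kcal/mol with the median added gives 17.3 kcal/mol, 0.1 kcal/mol from the 17.2 kcal/mol at B3LYP-D3(BJ)/def2-TZVP: within that allowance; taken as it is, the barrier at B3LYP-D3(BJ)/def2-SVP misses that at B3LYP-D3(BJ)/def2-TZVP by 3.5 kcal/mol; this step is one of the 30 steps counted.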